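The question is what barrier this step has in two kinds of calculation, where it stands among its like, and what to allow for on a next step. As drawn in `O=C[C@@H:3]1[N:7]2[CH2:4]C[C@@H:5]21>>O=C/[CH:3]=[N:7]/[CH:5]1C[CH2:4]1`, an aldehyde group sits on C3, and C3 is bonded to N7 and C5. A carbon-carbon bond forms, a carbon-carbon bond breaks, a carbon-nitrogen bond breaks and a carbon-nitrogen single bond becomes a double bond: this pattern the step shares with the other members of its class, steps that start from one molecule, all from two public data sets, all recomputed alike. The class takes in which changing bonds share an atom and leaves out all else in a structure; in size the members go up to 10 non-hydrogen atoms. The reactant `O=C[C@H:3]1[C@H:5]2C[CH2:4][N:7]21` is a fused bicycle: C3, N7 and C5 make a three-membered ring, and N7, C4, an unlabelled methylene carbon and C5 make a four-membered ring, the two rings sharing N7 and C5. N7 bears no hydrogen and has three ring bonds. C3 and C5 each carry one hydrogen, and C4 is a methylene end bonded to N7. In the step, C3-C5 breaks in the three-membered ring and C4-N7 breaks in the four-membered ring. C5-C4 forms. C3-N7 rises to a double bond. At the saddle point the reacting atoms form a ring of four atoms. The product `O=C/[CH:3]=[N:7]/[CH:5]1C[CH2:4]1` has a new three-membered ring of carbon atoms, made up of C5, C4 and the unlabelled methylene carbon, and C3 now bears the aldehyde group, one hydrogen and a double bond to N7. Geometries from B3LYP-D3(BJ)/def2-SVP; on them electronic energies in the gas phase, barriers from the minimum at the reactant end of the path. From M06-2X/def2-TZVP to ωB97M-V/def2-TZVP this step's barrier goes from 61.9 kcal/mol to 63.4 kcal/mol: by +1.5 kcal/mol. Its class, 162 steps computed alike, has a median of -0.3 kcal/mol for that change, with eight of ten from -1.4 kcal/mol to +1.0 kcal/mol: this step lies over the upper end of that span. In the median the class hardly moves, by -0.3 kcal/mol: what matters is the allowance; for a next step computed alike expect the barrier at ωB97M-V/def2-TZVP within 1.3 kcal/mol of its barrier at M06-2X/def2-TZVP plus the class's median: the sum lay that near in eight of ten or more of the steps counted. Taken as it is, this step's barrier at M06-2X/def2-TZVP misses the one at ωB97M-V/def2-TZVP by 1.5 kcal/mol; once the median is added the distance is 1.8 kcal/mol (the sum: 61.6 kcal/mol): outside the allowance; for this one step adding the median widens the miss. The 162 steps counted include this step.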